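What happens when these two molecules react, and how high is the climb on the way?

Let us take it patiently and begin at the reactant end of the path, with the structures alone: `[CH:5]#[N+:3][CH2-:2].N#CC[N:7]=[CH2:4]>>N#CC[N:7]1[CH2:2][N:3]=[CH:5][CH2:4]1`. The step drawn here, read from left to right, is a 1,3-dipolar cycloaddition of a nitrile ylide to an imine.

Start on the left with `[CH:5]#[N+:3][CH2-:2]`. This is a chain of three heavy atoms. C5 is the terminal carbon; it carries one hydrogen and is joined to N3 by a triple bond. N3 bears a formal positive charge. C2, the methylene carbon on the other side of N3, bears a formal negative charge. The partner is `N#CC[N:7]=[CH2:4]`. Here C4 is a methylene carbon joined to N7 by a double bond, and N7 carries on its other side a methylene group that bears a cyano group.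

Now look at the right-hand side, `N#CC[N:7]1[CH2:4][CH:5]=[N:3][CH2:2]1`. That molecule holds a five-membered ring. Walk round it from N7: C2, N3, C5, C4 and back to N7. Two bonds have to form to close it: C5-C4 and C2-N7. C5 and C2 are the two ends of the chain, and C4 and N7 are the two atoms of the double bond. C4-N7 drops to a single bond. In the ring N3 and C5 are joined by a double bond, and N7 still carries the chain with the cyano group.

Two conventions now. Throughout, barriers are counted from the complex of the two partners; unless something else is named they are given in electronic energy, in the gas phase, at B3LYP-D3(BJ)/def2-SVP. Likewise, bond orders are Wiberg bond orders in the IAO basis and charges are IAO charges.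

The atoms to watch are the pair C5 and C4 and the pair C2 and N7. At 2% of the stretch of the path in which the bonds change the electronic energy at B3LYP-D3(BJ)/def2-SVP in the gas phase is 1.5 kcal/mol above the complex of the two partners, with C5-C4 at 2.69 Å (bond order 0.09), C2-N7 at 2.89 Å (0.04).

Where does the transition state lie? The transition state lies at 38% of the stretch of the path in which the bonds change.

How high does it stand? The calculation gives a barrier of 5.5 kcal/mol in electronic energy above the complex of the two partners at B3LYP-D3(BJ)/def2-SVP in the gas phase. Beside it stands a barrier of 7.4 kcal/mol in electronic energy above the complex of the two partners at ωB97M-V/def2-TZVP//B3LYP-D3(BJ)/def2-SVP in the gas phase.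

How far have the two forming bonds come there? The two forming bonds have made 26% of their change in bond order at the transition state, on average: by that measure (under 40% early, over 60% late) it is early; where it lies on the way, in per cent of the stretch, is another measure. The path runs in one stage.

Go on along the path and keep your eye on C5-C4 and C2-N7. At 96% of the stretch of the path in which the bonds change the electronic energy at B3LYP-D3(BJ)/def2-SVP in the gas phase is 45.1 kcal/mol below the complex of the two partners, with C5-C4 at 1.52 Å (bond order 0.99), C2-N7 at 1.75 Å (0.86). The point at 96% of that stretch is not the path's end: its energy stands 13.8 kcal/mol above the minimum at the product end of the path. For the whole step there is a reaction energy in electronic energy between the minima at the two ends of the path at B3LYP-D3(BJ)/def2-SVP in the gas phase that comes to -58.9 kcal/mol.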